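Student: How high is the barrier for turning `CC1(CC(=O)O)CC1N` into `[H]/N=C/CC1(C)CC1(O)O`, and what does the transition state look like?

Tutor: Let me begin where a forecaster who saw only the structures began. The forecaster pictured all four bond changes as happening in a single cyclic event. It reasoned that the electrons of the opening ring bond would let the quaternary carbon attack the acid carbon. It thought that the carbonyl oxygen would meanwhile take a proton from the amine.

Before we follow that reasoning further, read the drawing yourself: `C[C:5]1(C[C:1](O)=[O:6])C[CH:9]1[NH2:2]>>[H]/[N:2]=[CH:9]/C[C:5]1(C)C[C:1]1(O)[OH:6]`. The amine nitrogen N2 sits on the ring carbon C9, and C9 is joined to the methyl-bearing ring carbon C5. The acid carbon C1 hangs from C5 through one methylene group. In the product, C5-C9 breaks and C5-C1 forms, so one three-membered ring opens and another closes around C5, the methylene carbon and C1. The proton moves as well: N2-H2 breaks and O6-H2 forms. C9-N2 rises to a double bond, and C1-O6 drops to a single bond. What was an amine carbon becomes an imine carbon, and the acid carbon ends up carrying two hydroxyl groups. The reacting atoms C5, C1, O6, H2, N2 and C9 make up a ring of six atoms at the transition state.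

Now the forecaster's energetic argument. The forecaster reasoned that the step should cost energy overall, since a strong carbon-oxygen double bond would be traded for a weaker carbon-nitrogen one. It thought that exchanging one three-membered ring for another would give nothing back. Because the product should lie above the reactant, the forecaster expected a late transition state. In the forecaster's view, the new carbon-carbon bond would then already be fairly short and the bond from nitrogen to hydrogen would be clearly stretched. On the barrier, the forecaster argued that a saturated ring carbon should be a poor nucleophile and that the acid carbonyl should be an unactivated partner. It concluded that the climb should be of the size usual for thermal rearrangements of saturated frameworks.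

Then comes the calculation, and geometry is the place to start. The saddle point shows lengths of 1.87 Å for C5-C1 and 1.40 Å for O6-H2 and 2.39 Å for C5-C9 and 1.15 Å for N2-H2 at the transition state. For reference, the calculation gives C5-C9 at 1.53 Å at the reactant end of the path and N2-H2 at 1.02 Å. At the other end it gives C5-C1 at 1.52 Å at the product end of the path and O6-H2 at 0.99 Å.

To say how far each bond has come we need a measure: the bond orders are of Wiberg's kind, in the IAO basis and the charges are IAO charges, at B3LYP-D3(BJ)/def2-SVP. On that measure, C5-C9 stands at 82% of its change in bond order at the transition state, and C5-C1 stands at 55% of its change in bond order. For the two bonds to the proton, N2-H2 stands at 38% of its change in bond order, and O6-H2 stands at 36% of its change in bond order. As for the whole set, on average the four forming and breaking bonds stand at 53% of their change in bond order. The calculation also gives a synchronicity of 0.80 at the transition state, and the path runs in one stage. As for the sequence, along the path C5-C9 changes before C5-C1, and along the path N2-H2 and O6-H2 change together.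

The charges tell where the electrons sit while the old ring opens. The calculation gives C5 with a charge of 0.00 e at the reactant end of the path and then C5 with a charge of -0.11 e at the transition state. On the nitrogen it gives N2 with a charge of -0.54 e at the reactant end of the path and then N2 with a charge of -0.36 e at the transition state.

Now the energies, with the convention stated once: what follows is electronic energy at ωB97M-V/def2-TZVP on geometries from B3LYP-D3(BJ)/def2-SVP in the gas phase wherever nothing else is named, with each barrier counted from the minimum at the reactant end of the path. The calculation gives a reaction energy of 25.8 kcal/mol in electronic energy between the minima at the two ends of the path at ωB97M-V/def2-TZVP//B3LYP-D3(BJ)/def2-SVP in the gas phase. For the climb you asked about, it gives a barrier of 57.1 kcal/mol in electronic energy above the minimum at the reactant end of the path at ωB97M-V/def2-TZVP//B3LYP-D3(BJ)/def2-SVP in the gas phase.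

That leaves the verdicts, item by item. On the barrier: the blind forecast of 49.0 kcal/mol for the barrier in electronic energy above the minimum at the reactant end of the path at ωB97M-V/def2-TZVP//B3LYP-D3(BJ)/def2-SVP in the gas phase came out 8.1 kcal/mol too low. On the position of the saddle point: the blind forecast that the transition state would be late does not hold: the saddle point is central. On the new carbon-carbon bond: the blind forecast of 2.08 Å for C5-C1 at the transition state came out 0.21 Å too long. On the bond from nitrogen to the proton: the forecast of 1.26 Å for N2-H2 came out 0.11 Å too long, which counts as a hit.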